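Begin with the groups on and next to the reacting atoms, and read them off the reaction as drawn: `C[Se@@:4](=[O:3])[CH2:8][CH2:1]c1ncco1>>C[Se:4][OH:3].c1coc([CH:1]=[CH2:8])n1`. As drawn, from left to right, this step is a selenoxide syn elimination. What do you find on selenium? Se4 carries a methyl group, the oxygen O3 through a double bond, and the chain carbon C8, and you see it drawn with a defined configuration. What stands next to it? C8 is a methylene carbon between Se4 and C1. C1 is a methylene carbon too, and H1 is one of its two hydrogens. Its remaining substituent is an oxazole ring, five-membered, with three carbons, one nitrogen and one oxygen, joined to C1 through the ring carbon between that nitrogen and that oxygen.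

Which bonds change? H1-O3 forms and H1-C1 breaks. C8-Se4 breaks as well. C1-C8 rises to a double bond, and Se4-O3 drops to a single bond. No bond of the oxazole ring changes, and the methyl group stays on Se4. Where does H1 go? It passes from C1 to O3, two atoms linked in the reactant through C8 and Se4. At the saddle point the reacting atoms form a ring of five atoms: C1, H1, O3, Se4 and C8.

And what comes out? Two molecules. In `C[Se:4][OH:3]`, Se4 bears the methyl group and a hydroxyl group made of O3 and the former H1. In `[CH2:8]=[CH:1]c1ncco1`, the ring bears a vinyl group, with C1 on the ring and C8 as the methylene end.

Gas phase, electronic energies, barriers from the reactant at its lowest located minimum; the geometries come from B3LYP-D3(BJ)/def2-SVP. 20.7 kcal/mol at M06-2X/def2-TZVP, 21.7 kcal/mol at ωB97M-V/def2-TZVP: this step's barrier moves by +1.0 kcal/mol between the two. The class's own record, 57 steps computed alike: a median move of +0.8 kcal/mol, eight of ten from +0.4 kcal/mol to +1.1 kcal/mol: this step lies inside that span. In eight of ten or more of these steps the class's median, added to the barrier at M06-2X/def2-TZVP, gave the barrier at ωB97M-V/def2-TZVP to within 0.4 kcal/mol: on a next step of the class computed alike allow for that much. This step's own sum, 21.5 kcal/mol, misses its barrier at ωB97M-V/def2-TZVP by 0.2 kcal/mol: within the allowance; taken as it is, the barrier at M06-2X/def2-TZVP misses that at ωB97M-V/def2-TZVP by 1.0 kcal/mol; this step is one of the 57 steps counted.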